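`CC(=O)OC[N+:2]([BH-:4](C)C)=[CH2:8]>>CC(=O)OC[N:2]([B:4](C)C)[CH3:8]`

`C[BH-:4](C)[N+:2](C(F)(F)F)=[CH2:8]>>C[B:4](C)[N:2](C(F)(F)F)[CH3:8]`

Read from left to right, both reactions drawn here are of one class: each is a hydride shift from boron to carbon in the Lewis adduct of a borane and an imine.

One group differs between the two drawings, the group on N2: acetoxymethyl in the acetoxymethyl member, trifluoromethyl in the trifluoromethyl member. The rest of the reactant is the same in both. N2 carries a formal plus charge and is double-bonded to C8, a terminal methylene carbon. N2 is also single-bonded to B4, which carries a formal minus charge, two methyl groups and H4. In both members the H4-C8 bond forms and the B4-H4 bond breaks. C8-N2 drops to a single bond, and B4 stays attached to N2 as drawn. The changed group sits directly on N2. N2 is bonded to both B4 and C8, so the group stands next to the atoms that exchange H4. In the acetoxymethyl member, a methylene carbon connects N2 to the ester oxygen of an acetate; in the trifluoromethyl member, N2 bears a carbon with three fluorines. Each product is a neutral aminoborane: C8 is now a methyl group on N2, and B4 has three substituents, two methyl groups and N2, with no formal charge on either atom.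

Two barriers that lie 1.0 kcal/mol or less apart count as too close to call; all barriers here are electronic energies in the gas phase; the zero of both barriers is the reactant at its lowest located minimum; both levels use one set of geometries, optimised at B3LYP-D3(BJ)/def2-SVP.

At B3LYP-D3(BJ)/def2-SVP the calculation gives 25.4 kcal/mol for the acetoxymethyl member and 18.4 kcal/mol for the trifluoromethyl member; the gap is 7.0 kcal/mol, and the lower barrier is the trifluoromethyl member's.

For the acetoxymethyl member the barrier at B3LYP-D3(BJ)/def2-TZVP is 25.3 kcal/mol, for the trifluoromethyl member it is 17.7 kcal/mol: the trifluoromethyl member has the lower barrier, by 7.6 kcal/mol.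

The barriers move by -0.1 kcal/mol for the acetoxymethyl member and by -0.7 kcal/mol for the trifluoromethyl member between B3LYP-D3(BJ)/def2-SVP and B3LYP-D3(BJ)/def2-TZVP; the gap, the trifluoromethyl member's barrier less the acetoxymethyl member's, goes from -7.0 kcal/mol to -7.6 kcal/mol: a move of 0.6 kcal/mol.

For the 130 pairs counted in this class, which 95 reactions make up, a single barrier moves by a median of 0.3 kcal/mol, the gap of a pair by a median of 0.3 kcal/mol, signs left aside; eight of ten gaps stay within 0.5 kcal/mol; counted over the 83 pairs whose gap is called at B3LYP-D3(BJ)/def2-SVP: the same order at B3LYP-D3(BJ)/def2-TZVP in 80, the other order in none, too close to call in 3; this pair is one of those counted.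

Should a further pair of this class come up, the gap at B3LYP-D3(BJ)/def2-SVP carries over to B3LYP-D3(BJ)/def2-TZVP as it is, within 0.5 kcal/mol in eight cases of ten; the barriers themselves move no further in this class: 0.3 kcal/mol in the median against 0.3 kcal/mol; the 0.5 kcal/mol comes from the spread of the gaps' moves and says nothing of the error of either level.

Here the gap moves by 0.6 kcal/mol, which is beyond the allowance of 0.5 kcal/mol; the pair's order holds: the trifluoromethyl member has the lower barrier at B3LYP-D3(BJ)/def2-SVP and at B3LYP-D3(BJ)/def2-TZVP.

How often such an estimate holds was counted on some computed cases of the class; for further cases it may hold less often.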